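The 4-(trifluoromethyl)phenyl member: `C[C:8](=[O:2])/[CH:9]=[C:7](/c1ccc(C(F)(F)F)cc1)[CH3:5]>>C/[C:8]([OH:2])=[CH:9]/[C:7](c1ccc(C(F)(F)F)cc1)=[CH2:5]`. The ethyl member: `CC/[C:7]([CH3:5])=[CH:9]/[C:8](C)=[O:2]>>CC[C:7](=[CH2:5])/[CH:9]=[C:8](/C)[OH:2]`. As drawn, from left to right, either reaction is a [1,5] sigmatropic shift of hydrogen from a methyl group, cis to the carbonyl group, to the oxygen of an enone or enal, giving a dienol.

The single change between the two structures is the group on C7. The 4-(trifluoromethyl)phenyl member carries a benzene ring there, joined to C7 through a ring carbon and bearing the trifluoromethyl group at the para position; the ethyl member carries an ethyl group, joined to C7 through its methylene carbon. In each reactant, C8 is the carbonyl carbon, double-bonded to O2 and bearing a methyl group. C9 holds one hydrogen and links C8 to C7 through a carbon-carbon double bond. C7 also bears the methyl carbon C5, and H5 is one of the three hydrogens on C5. In both reactions H5-C5 breaks and H5-O2 forms. Along the chain, C5-C7 rises to a double bond, C7-C9 drops to a single bond, C9-C8 rises to a double bond and C8-O2 drops to a single bond. The varied group stands on C7, directly bonded to C5, the carbon that gives up H5; C7 keeps the same three neighbours throughout. Each product is a dienol: O2 carries the former H5 as a hydroxyl group on C8, and C5 is a terminal methylene group on C7, which still bears the varied group.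

No lower barrier is named where the two lie within 1.0 kcal/mol; every barrier below is an electronic energy in the gas phase; for either member a barrier is the height above the reactant at its lowest located minimum; one set of geometries, from B3LYP-D3(BJ)/def2-SVP, serves both levels. The barriers at B3LYP-D3(BJ)/def2-SVP are 26.3 kcal/mol for the 4-(trifluoromethyl)phenyl member and 27.7 kcal/mol for the ethyl member: the two lie 1.4 kcal/mol apart, and the 4-(trifluoromethyl)phenyl member has the lower barrier. At B3LYP-D3(BJ)/def2-TZVP, the 4-(trifluoromethyl)phenyl member has a barrier of 27.3 kcal/mol and the ethyl member one of 28.6 kcal/mol; the 4-(trifluoromethyl)phenyl member's is the lower by 1.3 kcal/mol. Going from B3LYP-D3(BJ)/def2-SVP to B3LYP-D3(BJ)/def2-TZVP, the barrier of the 4-(trifluoromethyl)phenyl member moves by +1.0 kcal/mol, that of the ethyl member by +0.9 kcal/mol; the ethyl member's barrier less the 4-(trifluoromethyl)phenyl member's makes a gap of +1.4 kcal/mol before the change and of +1.3 kcal/mol after, a move of 0.1 kcal/mol. Taking the counted pairs of the class together, 75 pairs of 67 reactions, by size, the median move is 1.0 kcal/mol for a barrier and 0.2 kcal/mol for a gap, and eight gaps of ten move by 0.4 kcal/mol or less; where the gap is called at B3LYP-D3(BJ)/def2-SVP, in 28 pairs, the order holds at B3LYP-D3(BJ)/def2-TZVP in 26, turns in none and is too close to call in 2; this pair is one of those counted. Should a further pair of this class come up, the estimate of the gap at B3LYP-D3(BJ)/def2-TZVP is the gap at B3LYP-D3(BJ)/def2-SVP, to within 0.4 kcal/mol in eight cases of ten; a single barrier is another matter: its median move, 1.0 kcal/mol, is at least twice the gap's, 0.2 kcal/mol; these numbers are on the change of level alone, not on how true either level is. Worked on this pair: a move of 0.1 kcal/mol, within the allowance of 0.4 kcal/mol; the order of the two holds, with the 4-(trifluoromethyl)phenyl member the lower at B3LYP-D3(BJ)/def2-SVP as at B3LYP-D3(BJ)/def2-TZVP.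

How often such an estimate holds was counted on some computed cases of the class; for further cases it may hold less often.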